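The question is how high the barrier of this step is and from where it is counted. On the reacting atoms of `CC(=O)c1ccc([C:7]2=[C:5](C#N)[C@H:2]3O[C@@H:3]2[CH:6]=[CH:9]3)cc1`, C5 carries a cyano group and C7 an aryl ring with an acetyl group, while C2 and C3 each carry one hydrogen and are bridged by the ring oxygen. The full step is drawn as `CC(=O)c1ccc([C:7]2=[C:5](C#N)[C@H:2]3O[C@@H:3]2[CH:6]=[CH:9]3)cc1>>CC(=O)c1ccc([C:7]#[C:5]C#N)cc1.o1[cH:2][cH:9][cH:6][cH:3]1`. As drawn, from left to right, this step is a retro-Diels-Alder loss of an alkyne from a 7-oxanorbornadiene to a furan. C2-C5 and C3-C7 break. The double bond C7-C5 becomes the triple bond of the alkyne `CC(=O)c1ccc(C#CC#N)cc1`. In the ring, C2-C9 and C6-C3 rise to double bonds and C9-C6 drops to a single bond, which gives the furan `c1ccoc1`.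

The forecaster reasoned that two sigma bonds are traded for two additional pi bonds, and it thought that trade should be costly in electronic energy. The forecaster concluded that the step should end above its start. It argued that the recovered furan, release of the bicyclic framework and conjugation along the departing alkyne should soften that cost. It reasoned that the same conjugation should ease the transition state to a lesser degree.

Now the convention for the count: energies are given in electronic energy at ωB97M-V/def2-TZVP//B3LYP-D3(BJ)/def2-SVP in the gas phase, unless something else is named, and a barrier is counted from the reactant at its lowest located minimum. The calculation gives this step a barrier in electronic energy above the reactant at its lowest located minimum at ωB97M-V/def2-TZVP//B3LYP-D3(BJ)/def2-SVP in the gas phase that comes to 39.7 kcal/mol. The blind forecast of 33.0 kcal/mol for the barrier in electronic energy above the reactant at its lowest located minimum at ωB97M-V/def2-TZVP//B3LYP-D3(BJ)/def2-SVP in the gas phase came out 6.7 kcal/mol too low.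

The count can start elsewhere. The step has a barrier in electronic energy above the minimum at the reactant end of the path at ωB97M-V/def2-TZVP//B3LYP-D3(BJ)/def2-SVP in the gas phase that comes to 39.8 kcal/mol.

Next comes the level of theory: the barrier in electronic energy above the reactant at its lowest located minimum in the gas phase, always with the saddle point and the minima on both sides as optimised at B3LYP-D3(BJ)/def2-SVP, comes to 32.8 kcal/mol at B3LYP-D3(BJ)/def2-SVP, 35.5 kcal/mol at M06-2X/def2-TZVP, 37.5 kcal/mol at PBE0-D3(BJ)/def2-TZVP and 39.7 kcal/mol at ωB97M-V/def2-TZVP. Against the level of the geometries, going from B3LYP-D3(BJ)/def2-SVP to M06-2X/def2-TZVP//B3LYP-D3(BJ)/def2-SVP, in electronic energy in the gas phase, raises the barrier, counted from the reactant at its lowest located minimum, by 2.6 kcal/mol. Going from B3LYP-D3(BJ)/def2-SVP to PBE0-D3(BJ)/def2-TZVP//B3LYP-D3(BJ)/def2-SVP, in electronic energy in the gas phase, raises the barrier, counted from the reactant at its lowest located minimum, by 4.7 kcal/mol.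

Solvent models come at the end of the survey. Two continuum treatments of the one solvent stand first: going from the gas phase to a conductor-like polarizable continuum model of acetonitrile at B3LYP-D3(BJ)/def2-SVP, in electronic energy, moves the barrier, counted from the reactant at its lowest located minimum, by 0.7 kcal/mol, which counts as about the same, and going from the gas phase to the SMD (solvation model based on density) continuum model of acetonitrile at B3LYP-D3(BJ)/def2-SVP, in electronic energy, moves the barrier, counted from the reactant at its lowest located minimum, by 0.1 kcal/mol, which counts as about the same. The same two treatments of the other solvent come next: going from the gas phase to a conductor-like polarizable continuum model of toluene at B3LYP-D3(BJ)/def2-SVP, in electronic energy, moves the barrier, counted from the reactant at its lowest located minimum, by 0.3 kcal/mol, which counts as about the same, and going from the gas phase to the SMD (solvation model based on density) continuum model of toluene at B3LYP-D3(BJ)/def2-SVP, in electronic energy, moves the barrier, counted from the reactant at its lowest located minimum, by 0.2 kcal/mol, which counts as about the same.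

The step leads to the two fragments. The path has a reaction energy in electronic energy between the minima at the two ends of the path at ωB97M-V/def2-TZVP//B3LYP-D3(BJ)/def2-SVP in the gas phase that comes to 13.4 kcal/mol. It also has a reaction energy in electronic energy between the minima at the two ends of the path at B3LYP-D3(BJ)/def2-SVP in the gas phase that comes to 7.6 kcal/mol. The fragments show a reaction energy in electronic energy between the separate, relaxed molecules of the two sides at ωB97M-V/def2-TZVP//B3LYP-D3(BJ)/def2-SVP in the gas phase that comes to 18.1 kcal/mol. The blind forecast of 17.0 kcal/mol for the reaction energy in electronic energy between the separate, relaxed molecules of the two sides at ωB97M-V/def2-TZVP//B3LYP-D3(BJ)/def2-SVP in the gas phase came out 1.1 kcal/mol too low, which counts as a hit.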